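The forecaster thought at once of a dipole closing onto a double bond in one event, and it expected both new sigma bonds to appear in the same transition state to unequal extents. Let us put the structures on the board before we follow that. Partner A is `[CH:6]#[N+:7][O-:5]`, which bears O5, C6 and N7, and partner B is `O=C1CCC[CH:1]=[C:8]1F`, which bears C1 and C8. The whole change reads `[CH:6]#[N+:7][O-:5].O=C1CCC[CH:1]=[C:8]1F>>O=C1CCC[C@@H:1]2[CH:6]=[N:7][O:5][C@:8]12F`. C6-C1 forms and O5-C8 forms, and C8 carries the fluorine and sits next to the ring carbonyl. The product `O=C1CCC[C@@H]2C=NO[C@]12F` has a new five-membered ring fused onto the six-membered one.

Now the reasoning from the structures alone. The forecaster judged the alkene to be electron-poor, and it pictured C1 as the electrophilic end of the double bond. It mistook C6 for the nucleophilic terminus of the dipole, which in a nitrile oxide is the oxygen, and so reasoned that the carbon-carbon contact should be ahead at the transition state. The oxygen end was expected to trail, since the forecaster thought that the fluorine and the neighbouring carbonyl would make C8 a poor partner for close approach. On the energy, the forecaster argued that a small reactive dipole and an activated alkene should keep the electronic cost down. It expected the free energy from the complex to pay for lost freedom of motion, and it expected a further price for pyramidalizing the fluorinated carbon. With both new bonds guessed to be long against their final lengths, the forecaster concluded that the saddle point should come early.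

We turn to the computed geometry. At the saddle point the reacting atoms form a ring of five atoms. On the carbon side the optimised structure has C6-C1 at 2.13 Å at the transition state, against C6-C1 at 1.51 Å at the product end of the path. The blind forecast of 2.15 Å for C6-C1 at the transition state is 0.02 Å longer than the calculated value and counts as a hit. On the oxygen side we find O5-C8 at 2.50 Å, and the finished bond shows O5-C8 at 1.41 Å at the product end of the path. For this second distance, the blind forecast of 2.40 Å for O5-C8 at the transition state is 0.10 Å shorter than the calculated value and counts as a hit.

Next we ask how far the bonding itself has come. A word on conventions: the bond orders are of Wiberg's kind, in the IAO basis and the charges are IAO charges, at B3LYP-D3(BJ)/def2-SVP. By that count, C6-C1 has made 34% of its change in bond order at the transition state, and O5-C8 has made 15% of its change in bond order. Within the old pi systems the calculation leaves C1-C8 with a bond order of 1.50 and C6-N7 with a bond order of 2.13. Across the pair of new bonds, the two forming bonds have made 25% of their change in bond order on average. As to where on the path the saddle point lies, the blind forecast that the transition state would be early holds: the saddle point is early.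

What does it cost to get there? For the energies, what follows is free energy (harmonic, 1 M) at ωB97M-V/def2-TZVP on geometries from B3LYP-D3(BJ)/def2-SVP in the gas phase wherever nothing else is named, with each barrier counted from the complex of the two partners. We can split the electronic part between the two molecules: bending the dipole takes 17.7 kcal/mol of electronic energy to distort partner A into its transition-state shape at B3LYP-D3(BJ)/def2-SVP in the gas phase. The ring ketone needs 5.3 kcal/mol of electronic energy to distort partner B into its transition-state shape at B3LYP-D3(BJ)/def2-SVP in the gas phase. Against these stands an electronic interaction energy of -13.7 kcal/mol between the two distorted partners at the transition state at B3LYP-D3(BJ)/def2-SVP in the gas phase. The far end of the path is reached with a reaction energy of -38.1 kcal/mol in free energy (harmonic, 1 M) between the minima at the two ends of the path at ωB97M-V/def2-TZVP//B3LYP-D3(BJ)/def2-SVP in the gas phase. The climb itself comes out as a barrier in free energy (harmonic, 1 M) above the complex of the two partners at ωB97M-V/def2-TZVP//B3LYP-D3(BJ)/def2-SVP in the gas phase that comes to 23.1 kcal/mol. On that height, the blind forecast of 23.0 kcal/mol for the barrier in free energy (harmonic, 1 M) above the complex of the two partners at ωB97M-V/def2-TZVP//B3LYP-D3(BJ)/def2-SVP in the gas phase lies 0.1 kcal/mol under the calculated value and counts as a hit.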